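Which bonds must be made and broken in `NC1(N)[CH2:6][CH:5]1[OH:3].[CH2:2]=[CH2:8]>>NC(N)([CH2:6][CH2:8][CH3:2])[CH:5]=[O:3]`, and what correction separates two kinds of energy for its barrier?

In this step, as in every member of its class, a carbon-carbon bond forms, a carbon-hydrogen bond forms, a carbon-carbon bond breaks, a hydrogen-oxygen bond breaks, a carbon-oxygen single bond becomes a double bond and a carbon-carbon double bond becomes a single bond; the members are steps that start from two molecules, all from a public data set and recomputed here. Membership goes by the changing bonds and by which of them share an atom, not by what else the molecules bear; the largest member has 10 non-hydrogen atoms.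

One molecule, `NC1(N)[CH2:6][CH:5]1[OH:3]`, is a cyclopropanol: its three-membered ring consists of C5, C6 and a further carbon that bears two amino groups. C5 carries one hydrogen and the oxygen O3, with H3 on O3, and C6 is a methylene carbon. The other molecule, `[CH2:2]=[CH2:8]`, is ethylene, whose two methylene carbons are C2 and C8. Two bonds form and two break. C6-C8 forms between the ring methylene and one ethylene carbon, and C2-H3 forms at the other ethylene carbon, which takes H3 from the oxygen. O3-H3 breaks. C6-C5 breaks, which opens the three-membered ring between the methylene carbon and the oxygen-bearing carbon. C5-O3 rises to a double bond, and C8-C2 drops to a single bond. At the saddle point the reacting atoms C2, C8, C6, C5, O3 and H3 form a ring of six atoms. New in the product, `NC(N)([CH2:6][CH2:8][CH3:2])[CH:5]=[O:3]`, is an open chain of three carbons ending in a methyl group at C2, attached through C6 to the carbon with the two amino groups; C5 on that same carbon is now an aldehyde carbon.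

Both barriers count from the separated molecules, at B3LYP-D3(BJ)/def2-SVP, with geometries and harmonic frequencies of that level, as ideal gases at 298.15 K and 1 atm each; in this class two molecules meet at the saddle point. To the electronic barrier are added the changes in zero-point energy and thermal enthalpy and the entropy term, which is minus the temperature times the change in entropy. This step has an electronic barrier of 36.8 kcal/mol; in free energy it stands at 46.0 kcal/mol: a correction of +9.2 kcal/mol. Taken alone the entropy term amounts to +11.6 kcal/mol; joining two freely moving molecules into one unit at the saddle point trades translation and rotation for vibration. The class is counted over 67 steps: their median correction is +9.3 kcal/mol, and four in five of them fall between +7.6 kcal/mol and +10.8 kcal/mol; the step told here lies inside that range. A margin of 1.7 kcal/mol around the electronic barrier plus 9.3 kcal/mol took in at least four in five of these steps: keep it for a further step. Applied here the rule yields 46.1 kcal/mol, the calculation 46.0 kcal/mol; that leaves 0.1 kcal/mol, which is inside the margin. B3LYP-D3(BJ)/def2-SVP puts this step's electronic barrier too low: on the same geometries ωB97M-V/def2-TZVP gives 44.5 kcal/mol.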